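`C[B:8](C)[CH2:9][C:3](c1ccc(C(F)(F)F)cc1)=[O:4]`

B8-O4 forms and B8-C9 breaks in this reaction as drawn: `C[B:8](C)[CH2:9][C:3](c1ccc(C(F)(F)F)cc1)=[O:4]>>C[B:8](C)[O:4][C:3](c1ccc(C(F)(F)F)cc1)=[CH2:9]`. As drawn, from left to right, this step is a 1,3-shift of boron from carbon to oxygen in an alpha-boryl ketone. Take the reactant atom by atom. B8 carries two methyl groups and is joined through its third bond to C9, a methylene carbon. C9 is bonded to C3, the carbonyl carbon of a ketone, and O4 is the carbonyl oxygen, doubly bonded to C3. The other substituent on C3 is a benzene ring, and that ring holds a trifluoromethyl group para to C3. The reacting atoms form an open chain running B8, C9, C3, O4, with boron at one end and oxygen at the other. All three neighbours of boron in the reactant are carbons, and the only neighbour of O4 is C3. Four bonds change in this step. Beside the two named at the start, C9-C3 rises to a double bond, and C3-O4 drops to a single bond. The two methyl groups on B8 and the ring on C3 take no part in these changes, and both hydrogens on C9 stay where they are. Neither structure carries a formal charge, and the two are isomers. What is new in the product is the boron-oxygen bond and the carbon-carbon double bond: B8 now bears O4 and its two methyl groups, O4 links B8 to C3, and C9 is a methylene end doubly bonded to C3.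

Barriers from the reactant at its lowest located minimum, in electronic energy, in the gas phase, on geometries optimised at B3LYP-D3(BJ)/def2-SVP. +1.7 kcal/mol: by so much this step's barrier moves from B3LYP-D3(BJ)/def2-SVP, 9.7 kcal/mol, to B3LYP-D3(BJ)/def2-TZVP, 11.4 kcal/mol. Among the 50 steps of its class computed alike the median move is +1.4 kcal/mol; between +0.7 kcal/mol and +1.7 kcal/mol lie eight of ten: this step lies at the upper edge of that span. For a next step of this class computed alike: add the class's median to the barrier at B3LYP-D3(BJ)/def2-SVP and allow for 0.7 kcal/mol: in eight of ten or more of these steps the sum lay that near the barrier at B3LYP-D3(BJ)/def2-TZVP. On this step itself 9.7 kcal/mol with the median added gives 11.1 kcal/mol, 0.3 kcal/mol from the 11.4 kcal/mol at B3LYP-D3(BJ)/def2-TZVP: within that allowance; with nothing added the two barriers lie 1.7 kcal/mol apart; this step is itself among the 50 steps counted.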